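Bonds to keep track of in `CC(C)[S@:7](=O)[O:3][CH2:2][CH:1]=[CH2:9]>>CC(C)[S@@:7](=O)([CH2:9][CH:1]=[CH2:2])=[O:3]`: C9-S7 forms and C2-O3 breaks. As drawn, from left to right, this step is a [2,3] rearrangement of an allyl sulfinate to an allyl sulfone. Left side: S7 carries an isopropyl group, a doubly bonded oxygen and O3 on a single bond. O3 holds the allyl chain through its methylene carbon C2; C2 is joined to the methine carbon C1, and C1 is double-bonded to the terminal methylene C9. Right side: S7 carries the isopropyl group, two doubly bonded oxygens, one of them O3, and C9. Here C9 is the methylene carbon on sulfur and C2 is the terminal methylene. O3-S7 rises to a double bond, C9-C1 drops to a single bond and C1-C2 rises to a double bond. At the saddle point the reacting atoms form a ring of five atoms. Every barrier is taken from the reactant at its lowest located minimum; the barriers told here are electronic energies, all at B3LYP-D3(BJ)/def2-SVP; a solvent model enters by single points alone, on the geometries optimised in the gas phase. The barrier of this step is 34.9 kcal/mol in the gas phase, 33.3 kcal/mol in a conductor-like polarizable continuum model of toluene, a shift of -1.6 kcal/mol with the change of medium. In the class as counted, 96 steps, this change of medium moves the barrier by -1.7 kcal/mol in the median; -2.4 kcal/mol to -1.4 kcal/mol covers eight of ten steps; this step belongs to those counted and lies within that span. Should a further step of the class come up, the barrier in the gas phase less 1.7 kcal/mol serves as the estimate of the one in the conductor-like model of toluene, in most cases within 0.7 kcal/mol, the span's greatest distance from the median; that margin is on the change of medium alone. For the step at hand, 34.9 kcal/mol less 1.7 kcal/mol gives 33.2 kcal/mol, while the conductor-like model of toluene gives 33.3 kcal/mol, a distance of 0.1 kcal/mol, inside the margin; the barrier in the gas phase, left as it is, lies 1.6 kcal/mol from the value computed in the conductor-like model of toluene.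

How often such an estimate holds was counted on some computed cases of the class; for further cases it may hold less often.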